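What does it cost to open a small ring of three carbons and a nitrogen, and where on the way does the saddle point lie? Here is the step as drawn: `C[C@@:1]1(c2ccccc2)[CH2:8][CH:9]=[N:3]1>>C/[C:1](c1ccccc1)=[N:3]\[CH:9]=[CH2:8]`. The step drawn here, read from left to right, is a four-electron ring opening of a 1-azetine.

Start on the left. The ring there has four atoms. Its members are C1, C8, C9 and N3. C1 carries a methyl group and a phenyl group, and C9 is joined to N3 by a double bond. On the right, you find an open chain. What has to change? C8-C1 breaks. N3-C1 rises to a double bond, C8-C9 rises to a double bond, and C9-N3 drops to a single bond.

Bond orders are Wiberg bond orders in the IAO basis and charges are IAO charges, at B3LYP-D3(BJ)/def2-SVP. Now ask how far the breaking bond has stretched at the top of the pass, and how far each of the other bonds has come. You begin with C8-C1 measuring 1.57 Å at the reactant end of the path, and the optimised saddle structure has C8-C1 measuring 2.16 Å at the transition state. C8-C1 has covered 49% of the way to its product bond order, with a bond order of 0.52 for C8-C1. And C8-C9, N3-C1 and C9-N3, where do they stand? The transition state has a bond order of 1.31 for C8-C9, a bond order of 1.23 for N3-C1 and a bond order of 1.63 for C9-N3.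

What happens to the charge on the two atoms that part? For C8, the calculation has a charge of -0.29 e on C8 at the reactant end of the path beside a charge of -0.37 e on C8 at the transition state. For C1, you read a charge of 0.15 e on C1 at the reactant end of the path beside a charge of 0.19 e on C1 at the transition state.

Where between reactant and product does this structure lie? The saddle point is central. Along the path the bonds change in one stage.

Now for the energies. The level is ωB97M-V/def2-TZVP//B3LYP-D3(BJ)/def2-SVP in the gas phase and the energies are given in free energy (harmonic, 1 atm), unless something else is named; a barrier is counted from the reactant at its lowest located minimum. How high is the climb? The calculation arrives at a barrier in free energy (harmonic, 1 atm) above the reactant at its lowest located minimum at ωB97M-V/def2-TZVP//B3LYP-D3(BJ)/def2-SVP in the gas phase that comes to 34.0 kcal/mol. And where does the step end? It closes with a -7.1 kcal/mol reaction energy in free energy (harmonic, 1 atm) between the separate, relaxed molecules of the two sides at ωB97M-V/def2-TZVP//B3LYP-D3(BJ)/def2-SVP in the gas phase.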